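`CC(C)[C:9]([O:3][CH2:8][CH:1]=[CH2:4])=[S:7]>>CC(C)[C:9](=[O:3])[S:7][CH2:4][CH:1]=[CH2:8]`

`FC(F)(F)[C:9]([O:3][CH2:8][CH:1]=[CH2:4])=[S:7]>>FC(F)(F)[C:9](=[O:3])[S:7][CH2:4][CH:1]=[CH2:8]`

Each of the two reactions drawn here, read from left to right, is a [3,3] rearrangement of an O-allylic thiono compound to the S-allylic thiolo compound, drawn as one step.

Both reactions share one set of reacting atoms: S7, C9, O3, C8, C1 and C4, which form a ring of six atoms at the transition state. In each reactant, the thiocarbonyl carbon C9 carries a double bond to sulfur S7 and a single bond to oxygen O3. O3 in turn bears an allyl group, attached through its methylene carbon C8, with C1 as the inner alkene carbon and C4 as the terminal one. S7-C4 forms and O3-C8 breaks. In the same step C9-O3 rises to a double bond, S7-C9 drops to a single bond, C8-C1 rises to a double bond and C1-C4 drops to a single bond. The one group that differs sits on C9: an isopropyl group in the isopropyl member, a trifluoromethyl group in the trifluoromethyl member. C9 is a ring atom and stands next to O3 and S7, the two atoms that lose and gain a bond to the allyl unit; the group's own bond to C9 neither forms nor breaks. Each product is a thiolo compound: C9 is a carbonyl carbon, and S7 bears the allyl group through C4, with C8 as the terminal alkene carbon.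

One set of geometries, from the gas phase, serves both media; either member's barrier starts from the reactant at its lowest located minimum; electronic energy and the level B3LYP-D3(BJ)/def2-SVP apply to every barrier here; which barrier is the lower is said only for gaps over 1.0 kcal/mol. Each member's transition state is a chair; the boat paths are not compared here. The isopropyl member comes to a barrier of 30.1 kcal/mol in the gas phase, the trifluoromethyl member to one of 24.7 kcal/mol; the gap is 5.4 kcal/mol, and the lower barrier is the trifluoromethyl member's. In a conductor-like polarizable continuum model of toluene, the isopropyl member has a barrier of 29.0 kcal/mol and the trifluoromethyl member one of 23.4 kcal/mol; between the two lies a gap of 5.6 kcal/mol, the trifluoromethyl member being the lower. With the change of medium the isopropyl member's barrier moves by -1.1 kcal/mol and the trifluoromethyl member's by -1.3 kcal/mol: the gap (the trifluoromethyl member's barrier less the isopropyl member's) goes from -5.4 kcal/mol to -5.6 kcal/mol and so moves by 0.2 kcal/mol. Over 155 counted pairs, made of 135 reactions of this class, the sizes of the moves have these medians: 0.9 kcal/mol for a barrier, 0.3 kcal/mol for a gap; for eight of ten gaps the move is 0.7 kcal/mol or less; the order that is called in the gas phase, in 83 pairs, stands in the conductor-like model of toluene in 76, is turned round in none and is too close to call in 7; this pair is one of those counted. For a further pair of this class, the gap in the gas phase stands for the gap in the conductor-like model of toluene, give or take 0.7 kcal/mol in eight cases of ten; the barriers themselves move at least twice as far: 0.9 kcal/mol in the median against 0.3 kcal/mol; these numbers are on the change of medium alone, not on how true the continuum model is. Here the gap moves by 0.2 kcal/mol, which is within the allowance of 0.7 kcal/mol; the order of the two holds, with the trifluoromethyl member the lower in the gas phase as in the conductor-like model of toluene.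

How often such an estimate holds was counted on some computed cases of the class; for further cases it may hold less often.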